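What barrier does the substrate face in its step with the fluorobenzyl bromide, and how long are the two changing bonds at the saddle point? The forecaster could see the structures of the step, `C(OCC)(=O)c1sc(C(C)(C)C)n[c:4]1[O-:2].c1(F)ccc(cc1)[CH2:7][Br:6]>>CC(C)(c1sc([c:4]([O:2][CH2:7]c2ccc(cc2)F)n1)C(OCC)=O)C.[Br-:6]`, along with the bonds that change, the level and the medium, and it saw no number of the calculation. What happens here is a halide displacement at carbon by an aryloxide. The substrate is a five-membered ring with sulfur and nitrogen, and it carries a tert-butyl group and an ethyl ester group. Its formal negative charge stands on O2, which is bonded to the ring carbon C4, and C4 is the neighbour of the carbon bearing the ester group. In the fluorobenzyl bromide, Br6 is bonded to the methylene carbon C7. O2-C7 forms and C7-Br6 breaks.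

The forecaster reasoned that the charge on O2 was spread through C4 into the ring and onto the ester group. It concluded that O2 would be a weak nucleophile, comparable to or weaker than an electron-poor phenoxide. The forecaster expected a modest drive for that reason, and it expected a barrier above those of simple alkoxides. The benzylic centre should help, since the ring should stabilize the five-coordinate carbon at the saddle point. The para fluorine should change little, and bromide should be a good leaving group. The forecaster judged the barrier to be essentially an internal one, and from these points it guessed a single value. The forecaster reasoned that a stabilized nucleophile and a modest drive would give a fairly central to slightly late transition state. It thought that benzylic substitutions would be loose, and it guessed a length for each changing bond from that.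

The origin of both energies and geometries is a neural network potential, OrbMol v2. Barriers start from the complex of both partners, as gas-phase free energy (298 K, 1 atm, low modes after Grimme), if nothing else is said. The calculation arrives at a barrier of 14.1 kcal/mol; the blind guess of 13.0 kcal/mol for the barrier lies 1.1 kcal/mol under the calculated value. GFN2-xTB gave both the charges and the Wiberg bond orders. The bonds involved carry an O2-C7 bond order of 0.28 at the saddle point, a C7-Br6 bond order of 0.46 and a C4-O2 bond order of 1.38. The path began from one initial conformer.

The lengths of the two bonds in question come next. The bond that breaks has C7-Br6 of length 1.99 Å at the path's start. The optimised structure shows C7-Br6 at 2.51 Å at the saddle point; the forecast of 2.36 Å for C7-Br6 is 0.15 Å shorter than the calculated value. The bond that forms has O2-C7 at 1.45 Å at the product end of the path. The calculation pairs this with O2-C7 at 2.04 Å in the transition structure; the forecast of 2.02 Å for O2-C7 is 0.02 Å shorter than the calculated value. The potential was fitted to ωB97M-V/def2-TZVPD.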